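`C[NH:7][CH2:3][C:1](N)=[C:4]=[O:6]>>C[NH:7][C:4](=[O:6])[C:1](N)=[CH2:3]` Bonds change at the nitrogen of the methylamino group in this rearrangement. As drawn, the starting material is an amino-substituted ketene carrying a methylene group that bears a methylamino group; the product is an amide of methylamine with an amino-substituted terminal alkene next to its carbonyl group. One bond forms, N7-C4, and one bond breaks, C3-N7.

In e, and in the order reactant end of the path, transition state, product end, the labelled atoms bear these IAO charges, at B3LYP-D3(BJ)/def2-SVP: C4 0.42, 0.33, 0.41; C1 -0.12, -0.09, 0.09; C3 -0.13, -0.15, -0.41; N7 -0.39, -0.23, -0.31; O6 -0.28, -0.49, -0.50. O6 is the oxygen at the outer end of the ketene, bonded only to C4, and it ends as the carbonyl oxygen of the amide; in the calculation, the largest shift toward negative charge among the labelled atoms on the way to the transition state is O6's: 0.21 e. N7 is the nitrogen of the methylamino group, carrying a methyl group and one hydrogen and attached to the methylene carbon in the starting material; the largest shift toward positive charge among the labelled atoms on the way to the transition state is N7's: 0.16 e.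

Once more in the order reactant end of the path, transition state, product end, the bonds that change have these Wiberg orders (IAO basis, at B3LYP-D3(BJ)/def2-SVP): N7-C4 0.02, 0.83, 1.24; C3-N7 1.02, 0.58, 0.02; C1-C4 1.63, 1.30, 0.96; C4-O6 2.06, 1.66, 1.66; C3-C1 0.97, 1.25, 1.75. The methylamino nitrogen is attached to the methylene carbon in the starting material and to the carbonyl carbon in the amide. The computed orders show that among the bonds that form or break the one furthest along at the transition state is N7-C4, which forms, at 66% of its change in bond order; the one least far along is C3-N7, which breaks, at 44%. The transition state has a single imaginary frequency of 681i cm-1; of the stretching of the two forming and breaking bonds in that mode C3-N7 makes up the largest share, 92%. Reactant end of the path, transition state, product end: in that order, the sum of the Wiberg orders of the changing bonds that end at one atom: N7 (N7-C4 and C3-N7): 1.04, 1.41, 1.26, the transition state's the highest of the three. For the migration of the methylamino group from the methylene carbon to the ketene carbon, the calculation finds a 35.3 kcal/mol barrier in electronic energy above the minimum at the reactant end of the path at ωB97M-V/def2-TZVP//B3LYP-D3(BJ)/def2-SVP in the gas phase.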